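`C[Si:3](C)(c1cccc(Cl)c1)[CH2:6][C:1]#[N:9]`

Start with what hangs on silicon. Si3 carries two methyl groups and a chlorophenyl ring, and its fourth bond goes to the methylene carbon C6. Next to C6 stands the cyano group, with C1 bonded to C6 and N9 at the far end of the triple bond C1-N9. The step runs `C[Si:3](C)(c1cccc(Cl)c1)[CH2:6][C:1]#[N:9]>>C[Si:3](C)(c1cccc(Cl)c1)[N:9]=[C:1]=[CH2:6]`.

The step drawn here, read from left to right, is a 1,3 shift of silicon from carbon to nitrogen in alpha-silyl nitriles.

Silicon has to leave C6 and arrive at N9, so Si3-C6 breaks and Si3-N9 forms. In the drawing C6-C1 rises to a double bond, and the triple bond C1-N9 becomes a double bond.

From the structures one would expect silicon to bridge C6 and N9 in one cyclic transition state. The forecaster reasoned that the two bond changes would be coupled through that ring, so the path should run in one stage. The forecaster argued that silicon would need a bond to N9 before it could let go of C6, so Si3-N9 should change before Si3-C6. The forecaster judged that the product would not lie far uphill, so the transition state should be central. The forecaster thought that silicon would expand its coordination readily, and it guessed a single figure for the barrier.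

Now to the calculation. Here the level is B3LYP-D3(BJ)/def2-SVP in the gas phase, energies are told in electronic energy and a barrier is measured from the minimum at the reactant end of the path, save where something else is named. By bond order is meant the Wiberg bond order in the IAO basis, by charge the IAO charge.

Start with the two bonds at silicon, Si3-C6 and Si3-N9. 24% into the stretch of the path in which the bonds change, the electronic energy at B3LYP-D3(BJ)/def2-SVP in the gas phase stands at 45.4 kcal/mol above the minimum at the reactant end of the path; Si3-N9 is 2.53 Å long (bond order 0.07), Si3-C6 is 2.24 Å long (0.49).

Where does the transition state lie? The transition state comes at 41% of the stretch of the path in which the bonds change. The height of that saddle point comes out as a 52.6 kcal/mol barrier above the minimum at the reactant end of the path, in electronic energy at ωB97M-V/def2-TZVP//B3LYP-D3(BJ)/def2-SVP in the gas phase. Beside it stands a 54.9 kcal/mol barrier above the minimum at the reactant end of the path, in electronic energy at B3LYP-D3(BJ)/def2-SVP in the gas phase. The blind forecast of 30.0 kcal/mol for the barrier in electronic energy above the minimum at the reactant end of the path at B3LYP-D3(BJ)/def2-SVP in the gas phase came out 24.9 kcal/mol too low.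

Which of the two bonds at silicon has moved further at that point? At the transition state, Si3-C6 is further along than Si3-N9. On the place of the saddle point, the blind forecast that the transition state would be central holds: at the transition state the two forming and breaking bonds stand, on average, at 49% of their change in bond order; under 40% counts as early and over 60% as late, so it is central; the per cent of the stretch measures something else, the place on the way.

Do Si3-N9 and Si3-C6 change together or one after the other? Si3-C6 has made half of its change by 29% of the stretch of the path in which the bonds change, and Si3-N9 has made half of its change by 53% of that stretch. The blind forecast that Si3-N9 would change before Si3-C6 along the path has the numbers leaning against it: they put Si3-C6 ahead, though not by enough on every measure for a firm call. For the shape of the path, the forecast that the path would run in one stage holds: along the path the bonds change in one stage.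

Then the same two bonds, Si3-N9 and Si3-C6, come up again. 75% into the stretch of the path in which the bonds change, the electronic energy at B3LYP-D3(BJ)/def2-SVP in the gas phase stands at 29.1 kcal/mol above the minimum at the reactant end of the path; Si3-N9 is 1.86 Å long (bond order 0.65), Si3-C6 is 3.03 Å long (0.04). At 75% of that stretch the path is not yet at its end: the energy there lies 21.3 kcal/mol above the minimum at the product end of the path. The calculation gives a reaction energy that comes to 7.8 kcal/mol between the minima at the two ends of the path, in electronic energy at B3LYP-D3(BJ)/def2-SVP in the gas phase.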